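Seeing `ClC=[C:1]=[O:4].O=[C:9]=[CH:5]F>>O=[C:9]1[O:4]/[C:1](=C/Cl)[C@H:5]1F`, the forecaster thought of the carbon-carbon double bond of one ketene adding across the carbon-oxygen double bond of the other. As drawn, from left to right, this step is a [2+2] cycloaddition of two ketenes to a 4-alkylidene beta-lactone (the diketene type). Partner A is `[O:4]=[C:1]=CCl`, which bears C1 and O4, and partner B is `O=[C:9]=[CH:5]F`, which bears C5 and C9. Read off the drawing, two bonds form, C5-C1 and C9-O4. C5-C9 drops to a single bond, and C1-O4 drops to a single bond. The product as drawn holds a four-membered ring, with fluorine on C5 and a chlorine-bearing carbon double-bonded to C1.

The forecaster reasoned that the terminal carbon C5 would be nucleophilic and that C1 would be electrophilic. It reasoned that the chlorine on partner A should make C1 more electrophilic still. The forecaster expected the closure through O4 to trail the approach of C5 to C1. The forecaster argued that both halogens would raise the reactivity of the cumulated system above that of an unsubstituted ketene. It argued that two new sigma bonds must still form in a ring of four atoms, and that a cumulene must lose its linearity at two atoms. From those two considerations the forecaster inferred its figure for the barrier above the separated ketenes. The forecaster expected C5-C1 to look like a typical partially formed bond at the saddle point, and it expected C9-O4 to remain long. It reasoned that a strong carbonyl and two sigma bonds would replace two cumulated pi bonds, so the step should release energy. It thought the reorganisation would keep the saddle point away from both ends of the path, and it concluded that the transition state would be central.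

The energies come first. For all that follow, energies are given in electronic energy with zero-point energy at ωB97M-V/def2-TZVP//B3LYP-D3(BJ)/def2-SVP in the gas phase, unless something else is named, and a barrier is counted from the separated molecules. For the climb, the calculation gives a 12.6 kcal/mol barrier in electronic energy with zero-point energy above the separated molecules at ωB97M-V/def2-TZVP//B3LYP-D3(BJ)/def2-SVP in the gas phase. The blind forecast of 27.0 kcal/mol for the barrier in electronic energy with zero-point energy above the separated molecules at ωB97M-V/def2-TZVP//B3LYP-D3(BJ)/def2-SVP in the gas phase came out 14.4 kcal/mol too high. The balance of the step is a reaction energy in electronic energy with zero-point energy between the separate, relaxed molecules of the two sides at ωB97M-V/def2-TZVP//B3LYP-D3(BJ)/def2-SVP in the gas phase that comes to -39.3 kcal/mol.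

Geometry is the next question, beginning with the carbon-carbon contact. As a reference, the computed path has C5-C1 measuring 1.51 Å at the product end of the path. Against that stands C5-C1 measuring 1.99 Å at the transition state. The forecast of 2.10 Å for C5-C1 came out 0.11 Å too long, which counts as a hit. The carbon-oxygen contact has its own reference, C9-O4 measuring 1.40 Å at the product end of the path. Its counterpart in the optimised structure is C9-O4 measuring 2.36 Å at the transition state. The forecast of 2.45 Å for C9-O4 came out 0.09 Å too long, which counts as a hit.

The electronic side of the encounter remains, together with the progress of each bond. Charges are IAO charges and bond orders are Wiberg bond orders in the IAO basis, at B3LYP-D3(BJ)/def2-SVP. On the frontier orbitals, the gap from the HOMO of partner A to the LUMO of partner B at B3LYP-D3(BJ)/def2-SVP, 4.3 eV, and the gap from the HOMO of partner B to the LUMO of partner A at B3LYP-D3(BJ)/def2-SVP, 4.4 eV, are about the same. Charge passes between the two molecules: partner B has given up 0.30 e of charge at the transition state, and partner A has taken up 0.30 e of charge at the transition state. The oxygen of partner A appears as O4 with a charge of -0.25 e at the reactant end of the path and as O4 with a charge of -0.42 e at the transition state. Its neighbour appears as C1 with a charge of 0.43 e at the reactant end of the path and as C1 with a charge of 0.31 e at the transition state. In partner B, the fluorine-bearing carbon appears as C5 with a charge of -0.07 e at the reactant end of the path and as C5 with a charge of 0.01 e at the transition state.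

The bonds themselves are read through their orders. The two new contacts carry a bond order of 0.39 for C5-C1 and a bond order of 0.13 for C9-O4. The bonds of the original ketenes stand at a bond order of 1.31 for C5-C9 and a bond order of 1.63 for C1-O4. Expressed as progress, C5-C1 stands at 40% of its change in bond order, and C9-O4 stands at 13% of its change in bond order. On average the two forming bonds stand at 26% of their change in bond order. The pair comes with a synchronicity of 0.49 at the transition state. Regarding position along the path, the blind forecast that the transition state would be central does not hold: the transition state is early.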